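Both reactions share the same three-atom partner, `[CH2:6]=[O+:9][O-:3]`, with C6 at its carbon end, O9 in the middle and O3 at its oxygen end. The alkene in one reaction is `CC(C)(C)OC(=O)[CH:1]=[CH2:7]`, with a tert-butoxycarbonyl group on C1, and in the other it is `Clc1cccc([CH:1]=[CH2:7])c1`, with a 3-chlorophenyl group on C1. C7 is the plain methylene end in both. C6-C7 forms at that end and O3-C1 forms at the substituted carbon, so the one group that changes sits directly on an atom that gains a bond. The product drawn is a five-membered ring holding two adjacent oxygens, `CC(C)(C)OC(=O)[C@@H]1CCOO1` for the tert-butoxycarbonyl member and `Clc1cccc([C@H]2CCOO2)c1` for the 3-chlorophenyl member.

The forecaster reasoned that C6 would be the electrophilic end of the three-atom partner and O3 the nucleophilic end. It expected C7 of the 3-chlorophenyl member to be the electron-rich end and to meet C6 in a matched pairing. It reasoned that the ring would spread out the character building at C1. The forecaster argued that the ester would make C7 the electrophilic site of its alkene. It reasoned that C6 on C7 would then put two electrophilic ends together and give a poorer orbital match. The forecaster concluded that the 3-chlorophenyl member would have the lower of the two barriers and would lie below the other by a gap.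

Now the barriers. Unless something else is named, an energy here is an electronic energy at ωB97M-V/def2-TZVP on geometries from B3LYP-D3(BJ)/def2-SVP in the gas phase, and a barrier is counted from the separated molecules. The blind forecast that the 3-chlorophenyl member would have the lower barrier does not hold: the barrier in electronic energy above the separated molecules at ωB97M-V/def2-TZVP//B3LYP-D3(BJ)/def2-SVP in the gas phase for the 3-chlorophenyl member, -4.9 kcal/mol, is higher than that for the tert-butoxycarbonyl member, -7.2 kcal/mol. As for the size of the gap, the blind forecast of 3.0 kcal/mol for the gap by which the 3-chlorophenyl member would lie below the other, both barriers taken in electronic energy above the separated molecules at ωB97M-V/def2-TZVP//B3LYP-D3(BJ)/def2-SVP in the gas phase, came out 5.3 kcal/mol too large. Set side by side, the barrier in electronic energy above the separated molecules at ωB97M-V/def2-TZVP//B3LYP-D3(BJ)/def2-SVP in the gas phase of the 3-chlorophenyl member lies 2.3 kcal/mol above that of the tert-butoxycarbonyl member. A second pair of numbers stands beside these: the barrier in electronic energy above the separated molecules at B3LYP-D3(BJ)/def2-SVP in the gas phase for the tert-butoxycarbonyl member, -10.8 kcal/mol, is lower than that for the 3-chlorophenyl member, -7.5 kcal/mol.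

The transition state of the tert-butoxycarbonyl member is exo and s-cis, and that of the 3-chlorophenyl member is exo. The group stands on C1. The next bond to ask about is O3-C1. O3-C1 at the transition state of the 3-chlorophenyl member, 2.57 Å, is longer than that bond at the transition state of the tert-butoxycarbonyl member, 2.41 Å. At the unsubstituted end, C7 meets C6. C6-C7 at the transition state of the 3-chlorophenyl member, 2.49 Å, is longer than that bond at the transition state of the tert-butoxycarbonyl member, 2.40 Å.

Distances are one measure, and bond order is the other: the bond orders are of Wiberg's kind, in the IAO basis, at B3LYP-D3(BJ)/def2-SVP. The mean share of their change in bond order that the two forming bonds have made at the transition state of the tert-butoxycarbonyl member, 16%, and that at the transition state of the 3-chlorophenyl member, 15%, are about the same. The transition state is early in both members. How evenly do the two new bonds change? The optimised structures have a synchronicity of 0.85 at the transition state of the tert-butoxycarbonyl member and a synchronicity of 0.80 at the transition state of the 3-chlorophenyl member.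

The step ends at the ring. The reaction energy in electronic energy between the separate, relaxed molecules of the two sides at ωB97M-V/def2-TZVP//B3LYP-D3(BJ)/def2-SVP in the gas phase for the tert-butoxycarbonyl member, -69.1 kcal/mol, is higher than that for the 3-chlorophenyl member, -70.2 kcal/mol.

Does the C6-C7 distance at the transition state go along with the barrier here?

In this pair the lower barrier in electronic energy above the separated molecules at ωB97M-V/def2-TZVP//B3LYP-D3(BJ)/def2-SVP in the gas phase goes with the shorter C6-C7 distance at the transition state.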